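`C[S@@:9](=O)[O:8][CH2:4][C:6](C=O)=[CH2:3]`

Notes on this one, straight from the drawing. S9 carries a methyl group and a terminal oxygen, its third partner is O8, and the formyl group sits on C6, next to both C3 and C4: `C[S@@:9](=O)[O:8][CH2:4][C:6](C=O)=[CH2:3]>>C[S@:9](=O)([CH2:3][C:6](C=O)=[CH2:4])=[O:8]`. The step drawn here, read from left to right, is a [2,3] rearrangement of an allyl sulfinate to an allyl sulfone. The reactant is an ester of sulfur: O8 links S9 to the methylene carbon C4, and C4 is bonded to C6, which holds the double bond to the methylene end C3. The product is a methyl sulfone, with S9 bonded to C3, O8 and the terminal oxygen. C3-S9 forms and C4-O8 breaks. O8-S9 rises to a double bond, C6-C4 rises to a double bond, and C3-C6 drops to a single bond. At the saddle point the reacting atoms C3, C6, C4, O8 and S9 form a ring of five atoms. No structure was relaxed in a solvent model: each such model acts on the gas-phase geometries as they are; barriers are told in electronic energy, at B3LYP-D3(BJ)/def2-SVP; a barrier is counted from the reactant at its lowest located minimum. For this step a barrier of 33.4 kcal/mol in the gas phase stands beside one of 32.1 kcal/mol in a conductor-like polarizable continuum model of toluene, and the shift is -1.3 kcal/mol. Across the 96 steps counted in this class, the median shift of the barrier is -1.7 kcal/mol; eight of ten lie between -2.4 kcal/mol and -1.4 kcal/mol; this step, itself counted, lies above that span. Should a further step of the class come up, the estimate of the barrier in the conductor-like model of toluene is the value in the gas phase less 1.7 kcal/mol, plus or minus 0.7 kcal/mol (so far does the span reach from its median); the margin takes up the spread of the shift: how near a continuum model comes to a real solvent is another matter. This step's barrier by the rule is 33.4 kcal/mol less 1.7 kcal/mol, which is 31.7 kcal/mol; in the conductor-like model of toluene the calculation finds 32.1 kcal/mol, a distance of 0.4 kcal/mol, inside the margin; with nothing taken off the gap would be 1.3 kcal/mol; a step past the span's end nearer the median may still be inside the margin, which goes by the longer side.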